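What is the barrier of the step `C[N-:9][N+:2]#[C:1]c1ccccc1.CS[C:5]#[CH:6]>>CS[c:5]1[n:9](C)[n:2][c:1](-c2ccccc2)[cH:6]1`, and how does the quoted figure vary with the level of theory?

In `C[N-:9][N+:2]#[C:1]c1ccccc1`, C1 carries a phenyl group and is triple-bonded to N2, which bears the formal positive charge, while N9 bears the formal negative charge and a methyl group. In `[CH:6]#[C:5]SC`, C5 carries a methylthio group, C6 carries a hydrogen, and the two are joined by a triple bond. Two bonds form, C1-C6 and N9-C5. The product `CS[c:5]1[cH:6][c:1](-c2ccccc2)[n:2][n:9]1C` holds a five-membered ring. In that ring C5 keeps the methylthio group and is bonded to N9, which keeps its methyl group, and C1 keeps the phenyl group.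

The step drawn here, read from left to right, is a 1,3-dipolar cycloaddition of a nitrile imine to an alkyne.

From these structures the forecaster reasoned that the phenyl group on C1 should stabilise the dipole and so raise the barrier. The methyl group on N9 should resist the approach of the methylthio group on C5. The forecaster reasoned that shorter, stiffer pi bonds would make an alkyne a less reactive partner than an alkene. The forecaster argued that a nitrile imine would be a reactive dipole with a small frontier orbital gap to this alkyne. For the overall energy, the forecaster reasoned that two pi bonds would be traded for two sigma bonds. An aromatic product ring bearing a conjugating phenyl group should add stabilisation to that release.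

To put numbers on this, here the level is ωB97M-V/def2-TZVP//B3LYP-D3(BJ)/def2-SVP in the gas phase, energies are told in electronic energy and a barrier is measured from the complex of the two partners, save where something else is named. The calculation gives a 9.5 kcal/mol barrier above the complex of the two partners, in electronic energy at ωB97M-V/def2-TZVP//B3LYP-D3(BJ)/def2-SVP in the gas phase. On the height of this saddle point, the blind forecast of 12.0 kcal/mol for the barrier in electronic energy above the complex of the two partners at ωB97M-V/def2-TZVP//B3LYP-D3(BJ)/def2-SVP in the gas phase proved 2.5 kcal/mol too high.

The same saddle point and minima can be taken through other levels. The barrier in electronic energy above the complex of the two partners in the gas phase, always with the saddle point and the minima on both sides as optimised at B3LYP-D3(BJ)/def2-SVP, comes to 7.8 kcal/mol at B3LYP-D3(BJ)/def2-SVP, 8.7 kcal/mol at M06-2X/6-31G(d), 7.0 kcal/mol at PBE0-D3(BJ)/def2-TZVP, 10.4 kcal/mol at ωB97X-D/6-311+G(d,p) and 9.5 kcal/mol at ωB97M-V/def2-TZVP. Set against the geometry's own level, from B3LYP-D3(BJ)/def2-SVP to M06-2X/6-31G(d)//B3LYP-D3(BJ)/def2-SVP the barrier, counted from the complex of the two partners, moves by 0.9 kcal/mol: the two values count as about the same; both barriers are in electronic energy in the gas phase. Next, from B3LYP-D3(BJ)/def2-SVP to PBE0-D3(BJ)/def2-TZVP//B3LYP-D3(BJ)/def2-SVP the barrier, counted from the complex of the two partners, moves by 0.8 kcal/mol: the two values count as about the same; both barriers are in electronic energy in the gas phase. Finally, from B3LYP-D3(BJ)/def2-SVP to ωB97X-D/6-311+G(d,p)//B3LYP-D3(BJ)/def2-SVP the barrier, counted from the complex of the two partners, rises by 2.6 kcal/mol; both barriers are in electronic energy in the gas phase.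

The step leads on to the ring. It has a reaction energy that comes to -106.8 kcal/mol between the minima at the two ends of the path, in electronic energy at B3LYP-D3(BJ)/def2-SVP in the gas phase. It also has a reaction energy that comes to -110.6 kcal/mol between the minima at the two ends of the path, in electronic energy at ωB97M-V/def2-TZVP//B3LYP-D3(BJ)/def2-SVP in the gas phase. The blind forecast of -72.0 kcal/mol for the reaction energy in electronic energy between the minima at the two ends of the path at ωB97M-V/def2-TZVP//B3LYP-D3(BJ)/def2-SVP in the gas phase proved 38.6 kcal/mol too high.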